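Problem as set: take `C[C:7](=O)[CH:2](C)C.N=[CH2:5]>>[H]/N=[CH:5]/[CH:2](C)C.C[CH:7]=O` as a single step. How high is the barrier, and how long are the four changing bonds H5-C7, C2-C5, C5-H5 and C2-C7 at the transition state? For the convention, energies are given in electronic energy at ωB97M-V/def2-TZVP//B3LYP-D3(BJ)/def2-SVP in the gas phase, unless something else is named, and a barrier is counted from the separated molecules.

Start from the drawing. For the names, partner A is `[CH2:5]=N`, which bears C5 and H5, and partner B is `C[C:7](=O)[CH:2](C)C`, which bears C2 and C7. In the ketone, C7 is the carbonyl carbon and C2 is the isopropyl carbon next to it. In the imine, C5 is the only carbon and H5 is one of its hydrogens. On the product side C2 is attached to C5 and the former H5 is attached to C7. So C2-C7 breaks and C5-H5 breaks, while C2-C5 forms and H5-C7 forms. The reacting atoms C2, C5, H5 and C7 form a ring of four atoms at the transition state.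

What would one guess from the structures alone? The forecaster reasoned that a thermal swap of two sigma bonds across a four-membered cycle should be costly. It reasoned that the oxygen and the nitrogen would help the hydrogen move as a hydride toward the carbonyl carbon, but it thought that this would only trim the barrier. The forecaster judged that the swap should be close to thermoneutral, so the barrier was expected to come from the cyclic transition state itself. For the hydrogen, the forecaster pictured a bridge close to symmetric between the two carbons. It expected the breaking bond to the imine carbon to be somewhat shorter than the forming bond to the carbonyl carbon, since the carbonyl carbon would still be carrying the departing alkyl group.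

Now the computed values. The calculation gives a barrier of 99.8 kcal/mol in electronic energy above the separated molecules at ωB97M-V/def2-TZVP//B3LYP-D3(BJ)/def2-SVP in the gas phase. On the height of the climb, the blind forecast of 55.0 kcal/mol for the barrier in electronic energy above the separated molecules at ωB97M-V/def2-TZVP//B3LYP-D3(BJ)/def2-SVP in the gas phase lies 44.8 kcal/mol under the calculated value. The optimised saddle point has lengths of 1.31 Å for H5-C7 and 2.17 Å for C2-C5 and 1.30 Å for C5-H5 and 2.21 Å for C2-C7 at the transition state. The forecast of 1.44 Å for H5-C7 is 0.13 Å longer than the calculated value. As for the bond on the imine side, the forecast of 1.36 Å for C5-H5 is 0.06 Å longer than the calculated value and counts as a hit.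

How far along are the bonds? A note on definitions: the charges are IAO charges and the bond orders are of Wiberg's kind, in the IAO basis, at B3LYP-D3(BJ)/def2-SVP. By that count, the four forming and breaking bonds have made 51% of their change in bond order on average at the transition state, and the transition state is central.

The answer: a barrier of 99.8 kcal/mol in electronic energy above the separated molecules at ωB97M-V/def2-TZVP//B3LYP-D3(BJ)/def2-SVP in the gas phase; H5-C7 at 1.31 Å and C2-C5 at 2.17 Å and C5-H5 at 1.30 Å and C2-C7 at 2.21 Å at the transition state.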